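What sits on and next to the reacting atoms can be read straight off the drawing: `[CH3:6][OH:5].C[C:7](C)=[N:4]c1cccnc1>>[CH2:6]=[O:5].C[CH:7](C)[NH:4]c1cccnc1`. The step drawn here, read from left to right, is an uncatalysed transfer of two hydrogens from an alcohol to an imine.

The alcohol is methanol, `[CH3:6][OH:5]`. Its carbon, C6, carries three hydrogens, one of them named H6, and a single bond to the oxygen O5. Besides C6, O5 bears one hydrogen, H5. No group other than hydrogen sits on C6.

The imine, `C[C:7](C)=[N:4]c1cccnc1`, has its double bond between C7 and N4. C7 carries two methyl groups and has no hydrogen on it. N4 also has no hydrogen as drawn; its other partner is a pyridine ring, a six-membered ring with one ring nitrogen. N4 is joined to a ring carbon, and one further ring carbon stands between that attachment point and the ring nitrogen. The ring atoms carry no labels, and none of their bonds is on the list of changes. The two methyl groups on C7 and the two unnamed hydrogens on C6 also keep all their bonds.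

Six bonds change. Two bonds form: H6-C7 and H5-N4. Two bonds break: H6-C6 and O5-H5. So the hydrogen taken from the carbon of the alcohol ends up on the carbon of the imine, and the hydrogen taken from the oxygen ends up on the nitrogen. C6-O5 rises to a double bond, and C7-N4 drops to a single bond.

New in the products are the carbon-oxygen double bond of formaldehyde, `[CH2:6]=[O:5]`, and, in the secondary amine `C[CH:7](C)[NH:4]c1cccnc1`, a C7 that bears H6 and an N4 that bears H5.

Counted from the separated molecules; in this class two molecules meet at the saddle point; all at B3LYP-D3(BJ)/def2-SVP, geometries and harmonic frequencies too, as ideal gases at 298.15 K and 1 atm each. The Gibbs free energy of activation is the electronic barrier plus the changes in zero-point energy and thermal enthalpy, plus the entropy term, which is minus the temperature times the change in entropy. A correction of +12.2 kcal/mol leads from 19.2 kcal/mol in electronic energy to 31.4 kcal/mol in free energy. Two molecules become one unit at the saddle point, so free motion turns into vibration: the entropy term alone comes to +14.3 kcal/mol. 76 reactions counted for the class: a median correction of +10.6 kcal/mol, four in five between +10.0 kcal/mol and +12.3 kcal/mol; here it lies inside that range. Adding 10.6 kcal/mol to the electronic barrier of each of these reactions gave the one in free energy to within 1.7 kcal/mol in at least four cases in five: the margin to keep. 19.2 kcal/mol plus 10.6 kcal/mol makes 29.8 kcal/mol; computed: 31.4 kcal/mol; the gap, 1.6 kcal/mol, lies inside the margin. On the same geometries the more reliable ωB97M-V/def2-TZVP gives this step an electronic barrier of 30.6 kcal/mol.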